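`CCC[C@@H:1]([CH3:9])[Se@@:3](C)=[O:5]`

The bonds to make and break among C1, C9, H9, Se3 and O5, noted for my own later use: `CCC[C@@H:1]([CH3:9])[Se@@:3](C)=[O:5]>>CCC[CH:1]=[CH2:9].C[Se:3][OH:5]`. The step drawn here, read from left to right, is a selenoxide syn elimination.

H9-O5 forms. H9-C9 breaks. C1-Se3 breaks. C9-C1 rises to a double bond. Se3-O5 drops to a single bond. Count for the notes: two bonds break, one forms, and two change their order, all in the same step.

The reactant `CCC[C@@H:1]([CH3:9])[Se@@:3](C)=[O:5]` is one neutral molecule, a selenoxide. As drawn, Se3 carries three partners: a methyl group, O5 by a double bond, and C1. Se3 is drawn with a defined configuration, and C1 is too. C1 is a secondary carbon with four partners: Se3, its own hydrogen, a propyl chain and C9. C9 is a methyl carbon, and H9 is one of its three hydrogens. O5 starts with Se3 as its only neighbour and carries no hydrogen. Reading along the connections, the atoms run O5, Se3, C1, C9, H9 in an unbroken line of five, with O5 and H9 at its two ends. The propyl chain on C1 and the methyl group on Se3 take part in none of the bonds that change. O5 stays joined to Se3 throughout, drawn double on the left and single on the right.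

Two neutral molecules stand on the right. The alkene `[CH2:9]=[CH:1]CCC` has as its new feature the double bond between C1 and C9, with C1 bearing the propyl chain and its hydrogen, and C9 now a methylene end. The other product, `C[Se:3][OH:5]`, is a selenenic acid: Se3 now bears only the methyl group and O5, and O5 bears the former H9.

Both barriers count from the reactant at its lowest located minimum, at B3LYP-D3(BJ)/def2-SVP, with geometries and harmonic frequencies of that level, as an ideal gas at 298.15 K and 1 atm; in this class one molecule passes through the saddle point. From electronic to Gibbs free energy a barrier adds three changes: zero-point energy, thermal enthalpy, and entropy times minus the temperature. 18.1 kcal/mol in electronic energy, 14.6 kcal/mol in free energy: a correction of -3.5 kcal/mol. Over 69 counted reactions of the class: a median of -3.6 kcal/mol, -4.3 kcal/mol to -3.0 kcal/mol for four in five; here it lies inside that range. A margin of 0.7 kcal/mol around the electronic barrier less 3.6 kcal/mol took in at least four in five of these reactions: keep it for a further reaction. Here: 18.1 kcal/mol less 3.6 kcal/mol leaves 14.5 kcal/mol, against 14.6 kcal/mol computed: 0.1 kcal/mol apart, inside the margin. With the geometries unchanged, a better level, ωB97M-V/def2-TZVP, gives this step an electronic barrier of 25.2 kcal/mol.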